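Question: which bonds change in the step `C[Si:4](C)(C)[CH2:6][C:3](c1ccc(Cl)cc1)=[O:9]>>C[Si:4](C)(C)[O:9][C:3](c1ccc(Cl)cc1)=[CH2:6]`, and what barrier belongs to that change?

The reactant, `C[Si:4](C)(C)[CH2:6][C:3](=[O:9])c1ccc(Cl)cc1`, is a ketone. Its carbonyl carbon C3 carries a para-chlorophenyl group on one side and the methylene carbon C6 on the other, and its carbonyl oxygen O9 is bonded to C3 alone. C6 bears two hydrogens and is also bonded to silicon, Si4, which carries three methyl groups. Every atom in the drawing is neutral, and the molecule has one ring, the six-membered aryl ring, which stands on C3 and holds chlorine para to that carbon.

The step drawn here, read from left to right, is a 1,3-shift of a silyl group from carbon to oxygen.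

Along the bonds of the reactant, the reacting atoms stand in the row Si4, C6, C3, O9, with silicon at one end and oxygen at the other. Si4 and O9 share no bond on the left side of the drawing. Si4-O9 forms, joining the two ends of that row. Si4-C6 breaks. C6-C3, a single bond on the left, rises to a double bond. C3-O9, a double bond on the left, drops to a single bond. Reactant and product are isomers, with the same atoms in each.

The product, `[CH2:6]=[C:3]([O:9][Si:4](C)(C)C)c1ccc(Cl)cc1`, is a silyl enol ether. New in it are the silicon-oxygen bond and a carbon-carbon double bond with a methylene end: O9 now bears silicon and C3, Si4 still holds its three methyl groups, C3 still holds the aryl group, and C6 keeps its two hydrogens.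

Counted from the reactant at its lowest located minimum; in this class one molecule passes through the saddle point; all at B3LYP-D3(BJ)/def2-SVP in the gas phase, the geometries and harmonic frequencies too.

The energy that vibrations keep at absolute zero, the zero-point energy, differs between starting point and saddle point: that difference is added.

This reaction's barrier: 33.7 kcal/mol in electronic energy, 32.5 kcal/mol with zero-point energy; the correction is -1.2 kcal/mol.

135 reactions counted for the class: a median correction of -1.0 kcal/mol, four in five between -1.2 kcal/mol and -0.8 kcal/mol.

A margin of 0.2 kcal/mol around the electronic barrier less 1.0 kcal/mol took in at least four in five of these reactions: keep it for a further reaction.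

Here: 33.7 kcal/mol less 1.0 kcal/mol leaves 32.7 kcal/mol, against 32.5 kcal/mol computed: 0.2 kcal/mol apart, inside the margin.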